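Bonds to make and break in `CCC[C@@:8](C)([CH3:1])[N+:5](=[O:2])[O-:9]>>CCC[C:8](C)=[CH2:1].[N:5](=[O:2])[OH:9]`: H1-O9 forms, H1-C1 and C8-N5 break. The step drawn here, read from left to right, is a five-centre loss of nitrous acid from a nitroalkane. Left side, one molecule: N5 of the nitro group sits on C8. C8 also carries two methyl groups, one of them C1, plus a propyl chain, and it has no hydrogen of its own. H1 is one of the three hydrogens on C1. The nitro group is drawn with N5 positive, double-bonded to O2 and single-bonded to O9, which is negative. Right side, two neutral molecules. One is an alkene, a methylpentene: C1 is a terminal methylene here, C1-C8 rises to a double bond, and C8 carries the other methyl group and the propyl chain. The other is nitrous acid, with N5 double-bonded to O2 and single-bonded to O9. H1 passes from C1 to O9, the oxygen drawn negative on the left.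

Each reaction energy is taken between the separate, relaxed molecules of the two sides; the two levels differ in how the energy is computed, not in the structures: the geometries are those of B3LYP-D3(BJ)/def2-SVP; electronic energies in the gas phase are used throughout. For this step the calculation gives a reaction energy of 28.4 kcal/mol at B3LYP-D3(BJ)/def2-SVP and of 23.5 kcal/mol at ωB97M-V/def2-TZVP, a shift of -4.9 kcal/mol. Over 66 counted steps of this class, the median shift is -5.2 kcal/mol, with eight of ten between -6.1 kcal/mol and -4.2 kcal/mol; this step is among those counted and lies inside that span. With a further step of this class in hand, its reaction energy at B3LYP-D3(BJ)/def2-SVP less 5.2 kcal/mol stands for the one at ωB97M-V/def2-TZVP; 1.0 kcal/mol is the margin, as far as that span reaches from the median; the margin is on the shift between the two levels alone, not on how accurate either level is. This step by the rule: 28.4 kcal/mol less 5.2 kcal/mol comes to 23.2 kcal/mol; the value computed at ωB97M-V/def2-TZVP is 23.5 kcal/mol, 0.3 kcal/mol away, inside the margin.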